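Notes on one step. The forecaster could see the structures, the bonds that change, the level, the medium and what was asked, and it saw no number from the calculation.

The step as drawn: `c1cc(ccc1C(=O)N[C@@H]1CCCC[C@@H]1[N:9](CCC[CH2:2][Br:7])CCC(C)(C)C)F>>CC(C)(C)CC[N+:9]1([C@H]2CCCC[C@H]2NC(=O)c2ccc(F)cc2)[CH2:2]CCC1.[Br-:7]`

Read left to right, the step is a cyclisation in which an amine expels bromide from its own chain.

In the reactant, N9 is a tertiary amine nitrogen with three substituents: a chain ending in a tert-butyl group, a cyclohexane ring, and the four-carbon chain that ends in C2 and Br7. The next carbon of the cyclohexane ring carries an amide nitrogen, acylated by a fluorobenzoyl group. N9-C2 forms and C2-Br7 breaks. The product has a five-membered ring with a positively charged nitrogen, next to a separate bromide.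

The forecaster reasoned that charge separation should dominate the barrier, with a neutral molecule becoming a cation and an anion in the gas phase. It thought the tether of four carbons would hold N9 close to C2. The groups on N9 were expected to raise the cost of forming the new bond. It judged N9 a fairly electron-rich amine.

The forecaster reasoned that the amide's nitrogen-hydrogen bond should reach the departing bromide and stabilize the developing negative charge. The fluorobenzoyl group should make that hydrogen slightly more acidic. The forecaster concluded that this contact should lower the barrier below that of an unassisted case in the gas phase. It pictured a tight ion pair at the transition state. The forecaster expected C2-Br7 to be substantially stretched there. It expected N9-C2 to remain clearly longer than the final bond.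

Now the calculation. Behind the energies and structures stands OrbMol v2, a neural network potential. Barriers start from the reactant-side minimum, as gas-phase electronic energy.

This step has a barrier that comes to 25.2 kcal/mol. The blind guess of 21.0 kcal/mol for the barrier lay 4.2 kcal/mol too low. Between reactant and products the calculation yields a reaction energy that comes to -6.1 kcal/mol from one end of the path to the other, where the products remain together as an ion pair. One starting conformer stands behind the barrier.

Next, the two changing bonds. The bond orders are Wiberg values, from GFN2-xTB. The saddle point carries N9-C2 with a bond order of 0.28 at the saddle point and C2-Br7 with a bond order of 0.59.

For the lengths of the forming bond, the optimised product has N9-C2 measuring 1.53 Å at the product end, and the saddle point has N9-C2 of length 2.13 Å in the transition state. The guess of 2.08 Å for N9-C2 was 0.05 Å too short.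

For the breaking bond, the optimised reactant has C2-Br7 of length 1.95 Å in the path's first minimum, and the saddle point has C2-Br7 measuring 2.45 Å at the transition state. The forecast of 2.60 Å for C2-Br7 was 0.15 Å too long. The potential aims to copy ωB97M-V with def2-TZVPD.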